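`O=[c:3]1[o:7][c:5](-c2ccc(-c3cc(F)cc(F)c3)o2)[n:6][s:4]1>>O=[C:3]=[O:7].Fc1cc(F)cc(-c2ccc([C:5]#[N+:6][S-:4])o2)c1`

`O=[c:3]1[o:7][c:5](-c2ccc(C3CCCC3)o2)[n:6][s:4]1>>O=[C:3]=[O:7].c1cc([C:5]#[N+:6][S-:4])oc1C1CCCC1`

As drawn, from left to right, either reaction is a loss of carbon dioxide from a 1,3,4-oxathiazol-2-one to a nitrile sulfide.

Same in both reactions: the reacting core. Each reactant is built on a five-membered ring, the oxathiazolone, with a carbonyl group on the ring and a furan ring attached to it. Going round the core, C3 is the carbonyl carbon, bonded to S4 and O7; O7 goes on to C5, C5 to N6, and N6 back to S4. Two ring bonds break, C5-O7 and S4-C3, and no bond forms between atoms that start out unbonded. C3 leaves with its carbonyl oxygen and O7 as carbon dioxide, where C3-O7 is drawn as a double bond. C5, N6 and S4 stay connected as a chain in the other product: C5-N6 is drawn there as a triple bond, with a formal positive charge on N6 and a formal negative charge on S4. The furan stays on C5.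

The furan has two substituted carbons, both bonded to its ring oxygen. One is joined to C5; the other carries the one group that changes. In the 3,5-difluorophenyl member that group is a phenyl ring with fluorine on both meta carbons; in the cyclopentyl member it is a saturated five-carbon ring, attached through one of its carbons. The group sits on no reacting atom and next to none: the furan lies between it and C5. Carbon dioxide is the same from both reactions, and each nitrile sulfide still carries its member's group on the furan.

No structure is optimised anew for either level: the geometries are those of B3LYP-D3(BJ)/def2-SVP; the zero of both barriers is the reactant at its lowest located minimum; at 1.0 kcal/mol or less a gap counts as too close to call; electronic energy and the gas phase hold for every barrier here.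

At B3LYP-D3(BJ)/def2-SVP the barrier is 35.4 kcal/mol for the 3,5-difluorophenyl member and 34.3 kcal/mol for the cyclopentyl member; the gap is 1.1 kcal/mol, and the lower barrier is the cyclopentyl member's.

At B3LYP-D3(BJ)/def2-TZVP, the 3,5-difluorophenyl member has a barrier of 35.2 kcal/mol and the cyclopentyl member one of 33.2 kcal/mol: the two lie 2.0 kcal/mol apart, and the cyclopentyl member has the lower barrier.

With the change of level the 3,5-difluorophenyl member's barrier moves by -0.2 kcal/mol and the cyclopentyl member's by -1.1 kcal/mol; taken as the cyclopentyl member's barrier less the 3,5-difluorophenyl member's, the gap is -1.1 kcal/mol at B3LYP-D3(BJ)/def2-SVP and -2.0 kcal/mol at B3LYP-D3(BJ)/def2-TZVP, a move of 0.9 kcal/mol.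

Across 189 counted pairs of 157 reactions in this class, 0.6 kcal/mol is the median size of a barrier's move and 0.2 kcal/mol that of a gap's; eight of ten gaps move by 0.4 kcal/mol or less; among the 73 pairs with a called gap at B3LYP-D3(BJ)/def2-SVP the order is the same at B3LYP-D3(BJ)/def2-TZVP for 72, the other way round for none and too close to call for 1; this pair is among those counted.

Should a further pair of this class come up, the gap at B3LYP-D3(BJ)/def2-TZVP is usually found within 0.4 kcal/mol of the gap at B3LYP-D3(BJ)/def2-SVP; against a gap's 0.2 kcal/mol, a barrier's own median move is 0.6 kcal/mol: twice as much or more; what is counted is how the change of level carries through a pair, not the error of either level.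

Worked on this pair: a move of 0.9 kcal/mol, beyond the 0.4 kcal/mol that eight of ten keep; and the order stands: the lower barrier is the cyclopentyl member's at B3LYP-D3(BJ)/def2-SVP and at B3LYP-D3(BJ)/def2-TZVP.

How often such an estimate holds was counted on some computed cases of the class; for further cases it may hold less often.

On the same geometries the more reliable ωB97M-V/def2-TZVP gives barriers of 43.9 kcal/mol for the 3,5-difluorophenyl member and 41.0 kcal/mol for the cyclopentyl member.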